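What is the barrier of the step below, and what number does it take at each level of theory on one and the same set of geometries?

The step as drawn is `[CH:1]#[N+:2][S-:3].CC(=O)[C:7]1=[CH:6]CCCC1>>CC(=O)[C@@:7]12CCCC[C@@H:6]1[CH:1]=[N:2][S:3]2`. In the alkene partner, C7 carries a carbonyl group with a methyl group on it, and C6, its neighbour across the double bond, carries one hydrogen. Both alkene carbons also belong to a ring. The ring of `CC(=O)[C:7]1=[CH:6]CCCC1` has six members. In the other molecule, `[CH:1]#[N+:2][S-:3]`, C1 carries one hydrogen and is joined by a triple bond to N2, which bears the formal positive charge, while S3 on the other side of N2 bears the formal negative charge. Two bonds form, C1-C6 and S3-C7. C6-C7 drops to a single bond. C1-N2 is drawn triple on the left and double on the right. The new ring of `CC(=O)[C@@]12CCCC[C@@H]1C=NS2` has five members, one of them sulfur and one nitrogen.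

The step drawn here, read from left to right, is a 1,3-dipolar cycloaddition of a nitrile sulfide to an alkene.

The transition state of this step has the s-cis shape: the oxygen of the carbonyl group on C7 stands on the same side of its bond to C7 as the double bond C6-C7. Three things are open. How high does the saddle point lie? What happens to that height when the method changes and the atoms stay where they are? Where does the path end?

The height needs a convention: what follows is electronic energy at ωB97M-V/def2-TZVP on geometries from B3LYP-D3(BJ)/def2-SVP in the gas phase wherever nothing else is named, with each barrier counted from the separated molecules. The calculation finds a barrier in electronic energy above the separated molecules at ωB97M-V/def2-TZVP//B3LYP-D3(BJ)/def2-SVP in the gas phase that comes to 9.5 kcal/mol.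

That is one name for this saddle point among several, each with its own method applied to the same atomic positions. On the geometries optimised at B3LYP-D3(BJ)/def2-SVP, the saddle point's and those of the minima on both sides, the barrier in electronic energy above the separated molecules in the gas phase comes to 3.9 kcal/mol at B3LYP-D3(BJ)/def2-SVP, 7.0 kcal/mol at B3LYP-D3(BJ)/def2-TZVP, 9.2 kcal/mol at M06-2X/6-311+G(d,p), 10.9 kcal/mol at M06-2X/def2-TZVP and 9.5 kcal/mol at ωB97M-V/def2-TZVP.

Each of these numbers can be read against the method that produced the geometries. For the step's first comparison, in electronic energy in the gas phase, the change from B3LYP-D3(BJ)/def2-SVP to B3LYP-D3(BJ)/def2-TZVP//B3LYP-D3(BJ)/def2-SVP raises the barrier, counted from the separated molecules, by 3.1 kcal/mol. Next, in electronic energy in the gas phase, the change from B3LYP-D3(BJ)/def2-SVP to M06-2X/6-311+G(d,p)//B3LYP-D3(BJ)/def2-SVP raises the barrier, counted from the separated molecules, by 5.3 kcal/mol. Then, in electronic energy in the gas phase, the change from B3LYP-D3(BJ)/def2-SVP to M06-2X/def2-TZVP//B3LYP-D3(BJ)/def2-SVP raises the barrier, counted from the separated molecules, by 7.0 kcal/mol.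

The path ends at the bicyclic product.

The step has a reaction energy in electronic energy between the minima at the two ends of the path at B3LYP-D3(BJ)/def2-SVP in the gas phase that comes to -31.8 kcal/mol.

The path shows a reaction energy in electronic energy between the minima at the two ends of the path at ωB97M-V/def2-TZVP//B3LYP-D3(BJ)/def2-SVP in the gas phase that comes to -41.7 kcal/mol.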